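Look at the board with me: `[C@@H]1([C@H]([C@@H](O[C@@H]1CO)c1cnn2c1[n:6]cnc2O)O)O.[Br:7][CH2:3]C=C>>[n+:6]1([CH2:3]C=C)cnc(n2ncc([C@@H]3O[C@H](CO)[C@@H](O)[C@H]3O)c21)O.[Br-:7]`. The forecaster thought first of charge: two neutral partners would become an ion pair, and that separation should be costly. What happens here is a substitution of halide by a pyridine-type ring nitrogen. Now read the drawing. N6 is a ring nitrogen of the substrate, and C3 carries Br7 in the allyl bromide. N6-C3 forms and C3-Br7 breaks.

What should that cost of separating charge mean for the transition state? The forecaster reasoned that the transition state would be late. It expected the carbon-bromine bond to be strongly stretched and the new bond to N6 to be well developed.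

And the barrier? The forecaster judged that N6 would be a weak nucleophile, given the several ring nitrogens around it. It thought the vinyl group beside C3 would help a little. It also expected hydroxyl groups of the substrate to stabilise the departing bromide through close contacts. The forecaster concluded that the barrier would be a compromise between the weak nucleophile and this assistance. For the geometry, you would then look for a forming bond clearly longer than in the product, and a carbon-bromine bond stretched past its usual value.

Now to the calculation. OrbMol v2 (a neural network potential) supplied the geometries and energies. The measure is gas-phase electronic energy, from the two partners' complex, save where noted.

How high is the climb? The computed answer is a 32.1 kcal/mol barrier. The blind forecast of 22.0 kcal/mol for the barrier lies 10.1 kcal/mol under the calculated value. The path began from one starting conformer.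

What does the saddle point look like? GFN2-xTB provided both the charges and the Wiberg bond orders. Begin with the two molecules. The substrate has given up charge at the saddle point, and the allyl bromide has taken up charge at the saddle point.

Next comes the bond that forms. Here you see N6-C3 with a bond order of 0.33 at the transition state, and the computed structure shows N6-C3 at 1.97 Å at the saddle point. The guess of 2.05 Å for N6-C3 is 0.08 Å longer than the calculated value. Turn to the product, which has N6-C3 measuring 1.49 Å at the end of the path.

What about the bond that breaks? The reactant has C3-Br7 measuring 1.97 Å in the path's first minimum. The saddle point has C3-Br7 with a bond order of 0.43 at the saddle and a C3-Br7 distance of 2.65 Å at the saddle point. The guess of 2.50 Å for C3-Br7 is 0.15 Å shorter than the calculated value. The potential approximates ωB97M-V/def2-TZVPD.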